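Student: When people quote "the barrier" of this step, which number do they mean?

Tutor: Start with the drawing: `F[C:4]F.O=C1CCC[CH:3]=[C:2]1Cl>>O=C1CCC[C@@H:3]2[C:4](F)(F)[C@:2]12Cl`. On the left stands a single carbon, C4, which bears two fluorines and nothing further. On the right stands a six-membered ring with a carbonyl group in it. C2 carries a chlorine and sits next to the carbonyl carbon, while C3 carries one hydrogen and sits next to a ring methylene. Two bonds form, C4-C3 and C4-C2, and C3-C2 drops to a single bond. The product carries a three-membered ring fused to the six-membered ring.

The step drawn here, read from left to right, is an addition of a singlet carbene to an alkene (cyclopropanation).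

Three questions are open. How high does the saddle point of this step stand? How does that height move from one kind of energy to the next? And from which point is it counted?

Take the plain convention first. What follows is electronic energy at ωB97M-V/def2-TZVP on geometries from B3LYP-D3(BJ)/def2-SVP in the gas phase wherever nothing else is named, with each barrier counted from the separated molecules. On that footing the calculation finds a 9.5 kcal/mol barrier above the separated molecules, in electronic energy at ωB97M-V/def2-TZVP//B3LYP-D3(BJ)/def2-SVP in the gas phase.

Now go through the kinds of energy in turn. Zero-point energy is the vibrational energy that a molecule keeps even in its lowest vibrational state. Counting it in, the step has an 11.0 kcal/mol barrier above the separated molecules, in electronic energy with zero-point energy at ωB97M-V/def2-TZVP//B3LYP-D3(BJ)/def2-SVP in the gas phase. Enthalpy comes next, with a 10.4 kcal/mol barrier above the separated molecules, in enthalpy at ωB97M-V/def2-TZVP//B3LYP-D3(BJ)/def2-SVP in the gas phase. The harmonic treatment of free energy brings a 22.6 kcal/mol barrier above the separated molecules, in free energy (harmonic, 1 atm) at ωB97M-V/def2-TZVP//B3LYP-D3(BJ)/def2-SVP in the gas phase. Treating the low modes after Grimme brings a 23.1 kcal/mol barrier above the separated molecules, in free energy (low modes after Grimme, 1 atm) at ωB97M-V/def2-TZVP//B3LYP-D3(BJ)/def2-SVP in the gas phase. A change of standard state then gives a 21.2 kcal/mol barrier above the separated molecules, in free energy (low modes after Grimme, 1 M) at ωB97M-V/def2-TZVP//B3LYP-D3(BJ)/def2-SVP in the gas phase. The harmonic treatment in that standard state has a 20.7 kcal/mol barrier above the separated molecules, in free energy (harmonic, 1 M) at ωB97M-V/def2-TZVP//B3LYP-D3(BJ)/def2-SVP in the gas phase.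

So far every number has had one zero. The two partners can also meet and form a complex, and that complex is a starting point of its own. Counted from there, the calculation arrives at a 12.8 kcal/mol barrier above the complex of the two partners, in electronic energy at ωB97M-V/def2-TZVP//B3LYP-D3(BJ)/def2-SVP in the gas phase. Free energy with the low modes after Grimme comes to a 15.0 kcal/mol barrier above the complex of the two partners, in free energy (low modes after Grimme, 1 atm) at ωB97M-V/def2-TZVP//B3LYP-D3(BJ)/def2-SVP in the gas phase.

How far apart do the two zeros lie? Counted from the complex of the two partners the barrier in electronic energy at B3LYP-D3(BJ)/def2-SVP in the gas phase is 5.2 kcal/mol higher than counted from the separated molecules. One caution: in a basis of this size each partner borrows the other's basis functions once the two are close, which lowers the complex and the transition state by a few kcal/mol against the separated molecules (basis-set superposition).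

Where does the step lead? The step has a reaction energy of -41.4 kcal/mol between the minima at the two ends of the path, in electronic energy at B3LYP-D3(BJ)/def2-SVP in the gas phase. The same path has a reaction energy of -38.3 kcal/mol between the minima at the two ends of the path, in electronic energy at ωB97M-V/def2-TZVP//B3LYP-D3(BJ)/def2-SVP in the gas phase.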